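How high is the barrier for this ring opening, and how much does that number depend on the level of theory?

Good question, so let us take it slowly and begin with the drawing: `N#C[C@H:2]1[C:9](=O)[CH:3]=[C:6]1c1ccccn1>>N#C/[CH:2]=[C:6](\c1ccccn1)[CH:3]=[C:9]=O`. Look at the left side. C2 carries the cyano group and one hydrogen. C9 is the carbonyl carbon, bonded to C2 and C3. C3 carries one hydrogen, and C6 carries the pyridine ring, joined through the carbon next to its nitrogen. The ring as drawn has four atoms.

Now compare the right side. C9-C2 breaks, and the ring is open. C6-C2 rises to a double bond, and C3-C6 drops to a single bond. C9-C3 rises to a double bond, while C9 keeps its oxygen. The cyano group stays on C2 and the pyridine ring stays on C6.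

As drawn, from left to right, this step is an electrocyclic ring opening of a cyclobutenone to a vinylketene.

Two things are open. How high is the saddle point above the left-hand minimum, and what energy separates the two ends? Then, how far do those numbers differ from level to level? The saddle point and both minima were optimised at B3LYP-D3(BJ)/def2-SVP, and every other level below is a single point on those geometries.

The level is B3LYP-D3(BJ)/def2-SVP in the gas phase and the energies are given in electronic energy, unless something else is named; a barrier is counted from the minimum at the reactant end of the path. On the structures themselves, the calculation finds a barrier of 17.0 kcal/mol in electronic energy above the minimum at the reactant end of the path at B3LYP-D3(BJ)/def2-SVP in the gas phase. Alongside it stands a reaction energy in electronic energy between the minima at the two ends of the path at B3LYP-D3(BJ)/def2-SVP in the gas phase that comes to -7.2 kcal/mol.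

Let us change one thing at a time, and begin by taking away the dispersion term. That leaves a barrier of 17.7 kcal/mol in electronic energy above the minimum at the reactant end of the path at B3LYP/def2-SVP//B3LYP-D3(BJ)/def2-SVP in the gas phase. For the two ends there is a reaction energy in electronic energy between the minima at the two ends of the path at B3LYP/def2-SVP//B3LYP-D3(BJ)/def2-SVP in the gas phase that comes to -6.5 kcal/mol. At B3LYP-D3(BJ)/def2-SVP, in electronic energy, the D3(BJ) dispersion term moves the barrier, counted from the minimum at the reactant end of the path, by 0.7 kcal/mol, which counts as about the same.

Next, restore the dispersion term and change the basis set. Here we meet a barrier of 15.9 kcal/mol in electronic energy above the minimum at the reactant end of the path at B3LYP-D3(BJ)/def2-TZVP//B3LYP-D3(BJ)/def2-SVP in the gas phase. The two ends are separated by a reaction energy in electronic energy between the minima at the two ends of the path at B3LYP-D3(BJ)/def2-TZVP//B3LYP-D3(BJ)/def2-SVP in the gas phase that comes to -8.1 kcal/mol. In electronic energy in the gas phase, the change from B3LYP-D3(BJ)/def2-SVP to B3LYP-D3(BJ)/def2-TZVP//B3LYP-D3(BJ)/def2-SVP lowers the barrier, counted from the minimum at the reactant end of the path, by 1.1 kcal/mol.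

Now keep that basis set and change the functional. This brings a barrier of 18.9 kcal/mol in electronic energy above the minimum at the reactant end of the path at PBE0-D3(BJ)/def2-TZVP//B3LYP-D3(BJ)/def2-SVP in the gas phase. With it comes a reaction energy in electronic energy between the minima at the two ends of the path at PBE0-D3(BJ)/def2-TZVP//B3LYP-D3(BJ)/def2-SVP in the gas phase that comes to -3.3 kcal/mol. In electronic energy in the gas phase, the change from B3LYP-D3(BJ)/def2-SVP to PBE0-D3(BJ)/def2-TZVP//B3LYP-D3(BJ)/def2-SVP raises the barrier, counted from the minimum at the reactant end of the path, by 1.9 kcal/mol.

One more functional remains on that basis set. For the saddle point we have a barrier of 21.2 kcal/mol in electronic energy above the minimum at the reactant end of the path at ωB97M-V/def2-TZVP//B3LYP-D3(BJ)/def2-SVP in the gas phase. For the two ends we have a reaction energy in electronic energy between the minima at the two ends of the path at ωB97M-V/def2-TZVP//B3LYP-D3(BJ)/def2-SVP in the gas phase that comes to -2.3 kcal/mol. In electronic energy in the gas phase, the change from B3LYP-D3(BJ)/def2-SVP to ωB97M-V/def2-TZVP//B3LYP-D3(BJ)/def2-SVP raises the barrier, counted from the minimum at the reactant end of the path, by 4.2 kcal/mol.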